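Which bonds have to be made and broken in `O=C1CC[N+:5](=[CH2:4])[N-:6]1.Fc1ccc(C[C:9]#[CH:7])cc1>>O=C1CC[N:5]2[CH2:4][C:9](Cc3ccc(F)cc3)=[CH:7][N:6]12`? As drawn, from left to right, this step is a 1,3-dipolar cycloaddition of an azomethine imine to an alkyne. You can answer from the labels alone. Two bonds form, C4-C9 and N6-C7. Is any bond lost outright? As drawn, none is: C4-N5 drops to a single bond, and C9-C7 drops to a double bond.

What is the molecule with the charges? It is a five-membered ring made of N5, N6, a carbonyl carbon and two methylene carbons. N6 is bonded to the carbonyl carbon and bears the formal negative charge. N5 bears the formal positive charge and holds C4, a methylene end outside the ring, by a double bond.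

And its partner? You have a terminal alkyne: C7 is the end carbon, with one hydrogen, and C9 is the inner carbon. C9 carries a methylene linker to a benzene ring, and that ring has a fluorine para to the linker.

Now look at the orientation as drawn: C4 meets the substituted carbon C9, and N6 meets the terminal carbon C7. What do you get on the right-hand side? You get one neutral molecule with no formal charges. Its new five-membered ring runs through N5, C4, C9, C7 and N6, and it shares both nitrogens with the ring that holds the carbonyl group. The fluorobenzyl group stands on C9, and the hydrogen on C7.

All energies are electronic energies in the gas phase; each reaction energy is taken between the separate, relaxed molecules of the two sides; the geometries come from B3LYP-D3(BJ)/def2-SVP and stay the same at both levels. This step's reaction energy is -62.5 kcal/mol at B3LYP-D3(BJ)/def2-SVP and -53.0 kcal/mol at B3LYP-D3(BJ)/def2-TZVP; the shift is +9.5 kcal/mol. In this class, with 448 steps counted, the shift has its median at +9.2 kcal/mol; +8.2 kcal/mol to +10.2 kcal/mol holds eight of ten; this step is among those counted and lies inside that span. For a further step in this class, the reaction energy at B3LYP-D3(BJ)/def2-TZVP is estimated as the one at B3LYP-D3(BJ)/def2-SVP plus 9.2 kcal/mol, usually to within 1.0 kcal/mol, as far as that span reaches from the median; the margin is on the shift between the two levels alone, not on how accurate either level is. Applied to this step, the rule turns -62.5 kcal/mol into -53.3 kcal/mol (plus 9.2 kcal/mol); the calculation at B3LYP-D3(BJ)/def2-TZVP has -53.0 kcal/mol; the two values lie 0.3 kcal/mol apart, inside the margin; if the 9.2 kcal/mol is left out, the gap comes to 9.5 kcal/mol.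

How often such an estimate holds was counted on some computed cases of the class; for further cases it may hold less often.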